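Note to self on the chlorofuran case. What the forecaster could see: the two drawn molecules, the product, the list of bonds that change, and the level and medium asked for. What it could not see: any energy, any length, any bond order from the calculation.

The structures, read off as drawn: partner A is `Cl[c:1]1[cH:4][cH:3][cH:5]o1`, which bears C1, C3, C4 and C5, and partner B is `CO/[CH:6]=[CH:8]/C=O`, which bears C6 and C8. The whole step is `Cl[c:1]1o[cH:5][cH:3][cH:4]1.CO/[CH:6]=[CH:8]/C=O>>CO[C@H:6]1[C@H:5]2O[C@:1](Cl)([CH:4]=[CH:3]2)[C@@H:8]1C=O`. Partner A is a five-membered ring with one oxygen, and the chlorine stands on C1. In partner B the methoxy group stands on C6 and the aldehyde group on C8. Two new bonds appear, C1-C8 forms and C5-C6 forms, and the ring oxygen ends up as a bridge in the bicyclic product. At the saddle point the reacting atoms make a ring of six atoms, endo, with the aldehyde carbonyl group s-cis to the reacting double bond beside it.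

Now the reasoning from structures alone. The forecaster reasoned that the aldehyde group pulls density out of the double bond of partner B, and it reasoned that the methoxy group pushes density back. The polarization of that double bond was mistakenly expected to be damped; in fact a donor and an acceptor at opposite ends reinforce it. The forecaster thought that the chlorine on C1 leaves the unsubstituted end, C5, with the greater share of frontier density. From this it expected C5-C6 to be the tighter contact at the saddle point, and it expected C1-C8 to remain the longer one. The forecaster argued that partner A gives up the special stability of its ring while two sigma bonds are won, so that the heat released should be small. A saddle point roughly midway along the path was therefore expected. For the barrier the forecaster assumed three contributions: the cost of the lost ring stability, the supposedly damped polarization, and a small stabilization expected from the endo arrangement.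

On to the optimised saddle point, geometry to begin with. The contact at the chlorinated carbon comes out as C1-C8 at 2.39 Å at the transition state. The forecast of 2.45 Å for C1-C8 was 0.06 Å too long, which counts as a hit. At the other end of partner A the calculation has C5-C6 at 1.79 Å. For this contact, the forecast of 2.15 Å for C5-C6 was 0.36 Å too long.

How far along is each bond? A convention before that: the bond orders are of Wiberg's kind, in the IAO basis and the charges are IAO charges, at B3LYP-D3(BJ)/def2-SVP. In those terms C1-C8 has made 31% of its change in bond order at the transition state, and C5-C6 has made 70% of its change in bond order. Averaged, the two forming bonds have made 51% of their change in bond order on average. On where the saddle point sits along the path, the blind forecast that the transition state would be central holds: this is a central transition state.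

Energies come after the geometry, and they need their convention too: what follows is enthalpy at ωB97M-V/def2-TZVP on geometries from B3LYP-D3(BJ)/def2-SVP in the gas phase wherever nothing else is named, with each barrier counted from the separated molecules. The reaction itself has a reaction energy of -5.8 kcal/mol in enthalpy between the separate, relaxed molecules of the two sides at ωB97M-V/def2-TZVP//B3LYP-D3(BJ)/def2-SVP in the gas phase. The climb to the saddle point is a barrier in enthalpy above the separated molecules at ωB97M-V/def2-TZVP//B3LYP-D3(BJ)/def2-SVP in the gas phase that comes to 26.1 kcal/mol. Regarding that height, the blind forecast of 21.0 kcal/mol for the barrier in enthalpy above the separated molecules at ωB97M-V/def2-TZVP//B3LYP-D3(BJ)/def2-SVP in the gas phase was 5.1 kcal/mol too low.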